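`CO[C:8]1=[CH:1][CH:9]=[CH:5][C@@H:4]1[SiH3:2]>>CO[C:8]1([SiH3:2])[CH:1]=[CH:9][CH:5]=[CH:4]1`

`O=C(C(F)(F)F)[C:8]1=[CH:1][CH:9]=[CH:5][C@@H:4]1[SiH3:2]>>O=C(C(F)(F)F)[C:8]1([SiH3:2])[CH:1]=[CH:9][CH:5]=[CH:4]1`

The pair shown is made of two reactions of a single class: from left to right as drawn, a [1,5]-sigmatropic shift of a silyl group around a cyclopentadiene ring each time.

Notes to self. Same in both reactions: a five-membered carbon ring, a silyl group on it, and one further group on the ring that is carried through unaltered. On the left-hand side of the methoxy member and of the trifluoroacetyl member alike stands a cyclopentadiene with the silyl group on C4, the saturated ring carbon, which also has a hydrogen. On the right-hand side stands the isomeric cyclopentadiene, with C8 as the saturated ring carbon and the silyl group on it. Bond changes, told once for both: the right-hand side has Si2-C8, which the left-hand side lacks, and Si2-C4 is gone. C8-C1 drops to a single bond, and so does C9-C5. C4-C5 rises to a double bond, and so does C1-C9. The one group that differs is the substituent on C8: methoxy, joined through its oxygen, in the methoxy member; trifluoroacetyl, joined through its carbonyl carbon, in the trifluoroacetyl member. On the left-hand side this group stands on C8, an atom whose bonds change, next to the silicon-bearing C4. On the right-hand side it stands on that same C8, sharing the atom with the silyl group.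

Lower means further towards the negative; at 1.0 kcal/mol or less apart, two reaction energies are too close to call; only the level changes; the reaction energies stay electronic and in the gas phase; either member's reaction energy is a difference between the reactant and the product, each at its lowest located minimum: right-hand side less left-hand side; reactants and products keep the structures optimised at B3LYP-D3(BJ)/def2-SVP, at whichever level their energy is computed.

At B3LYP/def2-SVP the methoxy member shows a reaction energy of 15.9 kcal/mol, the trifluoroacetyl member one of 9.6 kcal/mol; the two differ by 6.3 kcal/mol, with the trifluoroacetyl member the lower.

At B3LYP-D3(BJ)/def2-SVP the reaction energy of the methoxy member is 14.8 kcal/mol and that of the trifluoroacetyl member 8.5 kcal/mol: the trifluoroacetyl member is lower in reaction energy by 6.3 kcal/mol.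

Run the trifluoroacetyl member's reaction forwards and the methoxy member's backwards, on paper: the energy of that exchange is the trifluoroacetyl member's reaction energy less the methoxy member's.

Between B3LYP/def2-SVP and B3LYP-D3(BJ)/def2-SVP the shifts in reaction energy are -1.1 kcal/mol for the methoxy member, -1.1 kcal/mol for the trifluoroacetyl member: the difference stays at -6.3 kcal/mol, the same to the tenth.

For 132 pairs from 107 reactions of the class, a reaction energy shifts by 1.1 kcal/mol in the median, a difference by 0.5 kcal/mol (sizes only); eight in ten differences change by 0.9 kcal/mol at most; a lower member is named at B3LYP/def2-SVP in 94 pairs; at B3LYP-D3(BJ)/def2-SVP that member stays lower in 90, gives way in none, and the call is too close in 4; this pair is part of that count.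

For one more pair from the class, the difference at B3LYP-D3(BJ)/def2-SVP can be put equal to the one at B3LYP/def2-SVP, a rule that is off by 0.9 kcal/mol or less eight times out of ten; of the 94 ranked pairs the ranking survives in 90; one reaction energy alone shifts by 1.1 kcal/mol in the median, at least double the 0.5 kcal/mol of a difference; what is measured is the change of level, not the error of either level.

In this pair the difference is the same to the tenth at both settings, within the rule's 0.9 kcal/mol; the ranking is the same both times: the trifluoroacetyl member lies lower at B3LYP/def2-SVP and at B3LYP-D3(BJ)/def2-SVP.

How often such an estimate holds was counted on some computed cases of the class; for further cases it may hold less often.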